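`C1CC1[C@H:4]([O:1][CH:8]=[CH2:6])[CH:5]=[CH2:7]`

As drawn, one carbon of the reacting framework bears the only substituent: C4 holds a cyclopropyl group, a hydrogen, the ether oxygen O1 and the alkene carbon C5. The cyclopropyl group is a three-membered carbon ring, and none of its carbons is among the labelled reacting atoms. The other carbons of the framework carry hydrogen alone: C5 and C8 have one each, while C6 and C7 have two each, so both alkene units end in a methylene group. The reactant is the ether `C1CC1[C@H:4]([O:1][CH:8]=[CH2:6])[CH:5]=[CH2:7]`, with a defined configuration at C4, its one stereogenic centre. O1 links C4 to the vinyl group made up of C8 and C6, and C4 also bears the vinyl group made up of C5 and C7. The six atoms therefore form an open chain in the order C6, C8, O1, C4, C5, C7.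

The reaction joins the two ends of that chain and cuts it in the middle: the C6-C7 bond forms and the O1-C4 bond breaks. In the same step, C8-O1 rises to a double bond and C4-C5 rises to a double bond, while C6-C8 drops to a single bond and C5-C7 drops to a single bond. At the transition state, these six atoms form a boat-shaped ring.

The product is `C1CC1/[CH:4]=[CH:5]/[CH2:7][CH2:6][CH:8]=[O:1]`, an open-chain aldehyde whose carbonyl group consists of C8 and O1. C6 and C7 are now adjacent methylene groups, and they link C8 to C5. The cyclopropyl group stays on C4, which is now an alkene carbon bearing one hydrogen. The cyclopropyl group and the chain stand trans across the new double bond.

42 reactions that we have computed ourselves make up a card of this reaction's class: each, as drawn, a Claisen-type [3,3]-sigmatropic rearrangement of an allyl vinyl or allyl aryl ether, sulfide or amine, each with a path that joins its two ends; all of them are computed here along the path that passes through a boat-shaped saddle point and forms the new stereogenic double bond in the (E) form, and start from a 4-substituted allyl vinyl ether. The level is ωB97M-V/def2-TZVP//B3LYP-D3(BJ)/def2-SVP in the gas phase, the energies are electronic, and a barrier counts from the minimum at the reactant end of the path. The card's median barrier is 34.6 kcal/mol, and eight of ten of its barriers lie between 32.3 kcal/mol and 36.5 kcal/mol. With each member left out in turn, the median of the others misses its barrier by 1.3 kcal/mol on the mean and comes within two kcal/mol for 76% of them. This reaction's own estimate, made without it, is 34.6 kcal/mol. The calculation gives a barrier of 34.7 kcal/mol. That lies inside the span of the card's middle eight tenths. The estimate is 0.1 kcal/mol too low; this miss is smaller than the card's mean error, 1.3 kcal/mol. At the saddle point, for C6-C7 the card's middle eight tenths run from 2.45 Å to 2.62 Å, the card's estimate is 2.56 Å, the calculated length 2.52 Å; for O1-C4 the card's middle eight tenths run from 2.00 Å to 2.08 Å, the card's estimate is 2.02 Å, the calculated length 2.03 Å. The saddle point is central, judged by how far the bond changes have come.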